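Read the groups off the drawing `N#C[C:9]1=[CH:8]CC[CH:3]=[CH:2]1.CN(C)C(=O)[C:7]#[CH:5]>>CN(C)C(=O)[C:7]1=[CH:5][C@H:8]2CC[C@@H:3]1[CH:2]=[C:9]2C#N`: a cyano group stands on C9, right next to the reacting carbon C8, and a dimethylamide group stands on the reacting carbon C7 through its carbonyl carbon. As drawn, from left to right, this step is a Diels-Alder reaction with an alkyne as the dienophile. Turning an acyl group about its bond to the alkyne carbon can give more than one saddle point, and only one of them is given here, so its barrier is not shown to be the lowest; a check of eight reactions of amide, aldehyde, trifluoromethyl ketone and diester alkynes (b3lyp-d3bj with def2-svp, up to five starts each) found two to four, the two lowest about the same in height on six, close on two.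

The diene partner is a six-membered carbon ring with two double bonds, C8-C9 and C2-C3, linked by the single bond C9-C2. Its two ends, C8 and C3, each carry one hydrogen, and two methylene carbons connect them on the other side of the ring. The second molecule is the dimethylamide of propiolic acid, a terminal alkyne in which C5 carries one hydrogen and C7 carries the amide carbonyl. On the product side stands one molecule, a bridged bicycle. Two bonds form. C8-C5 forms between the diene end next to the cyano-bearing carbon and the hydrogen-bearing alkyne carbon. C3-C7 forms between the diene end that has no bond to C9 and the amide-bearing alkyne carbon. Of the old double bonds, C8-C9 drops to a single bond and C2-C3 drops to a single bond, while C9-C2 rises to a double bond. C5-C7, a triple bond on the left, is drawn as a double bond on the right. C8 and C3 are the two bridgeheads of the product, and three two-carbon bridges link them: C5 and C7, C2 and C9, and the two methylene carbons.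

Reaction energies are differences between the separate, relaxed molecules of the two sides; the geometries come from B3LYP-D3(BJ)/def2-SVP and stay the same at both levels; the energies are electronic, in the gas phase. This step's reaction energy is -51.4 kcal/mol at M06-2X/def2-TZVP and -55.0 kcal/mol at ωB97M-V/def2-TZVP: a shift of -3.6 kcal/mol. In this class, with 393 steps counted, the median shift is -3.6 kcal/mol and eight of ten fall between -4.7 kcal/mol and -2.4 kcal/mol; this step, one of those counted, lies inside that span. On a further step of the class, the class's rule gives that step's reaction energy at ωB97M-V/def2-TZVP as the one at M06-2X/def2-TZVP less 3.6 kcal/mol, with a margin of 1.2 kcal/mol, that span's farthest reach from its median; the margin is on the shift between the two levels alone, not on how accurate either level is. On this step -51.4 kcal/mol less 3.6 kcal/mol gives -55.0 kcal/mol, which is the value computed at ωB97M-V/def2-TZVP to the tenth; taken over unchanged, the value at M06-2X/def2-TZVP would lie 3.6 kcal/mol from the one at ωB97M-V/def2-TZVP.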